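The two reactants are `O=[C:2](O)[NH2:3]` and `C[CH2:9][CH:7]=O`. In the first, C2 is a carboxyl carbon that carries a carbonyl oxygen, a hydroxyl group and the amino nitrogen N3. In the second, C7 is the aldehyde carbon, bearing its oxygen and one hydrogen, and C9 is the neighbouring methylene carbon, which carries a methyl group. The products are `C[CH2:9][C:2](=O)O` and `O=[CH:7][NH2:3]`. Setting the two sides next to each other shows an exchange of partners. C9-C2 forms and C7-N3 forms. C9-C7 breaks and C2-N3 breaks. The four reacting atoms make up a ring of four atoms at the transition state.

From the structures alone, the forecaster reasoned that two strong single bonds would have to be given up inside this ring with no helper at hand. It reasoned that C9 would have to bridge two carbonyl carbons at considerable cost, and it expected the energy balance of the two sides to offer no relief to the barrier. The forecaster argued that the lone pair on N3 could reach the aldehyde carbon cheaply, so that C7-N3 should stand near a stretched single bond at the saddle point. The forecaster thought that C9 has only one bonding orbital to share between two carbons, so that C9-C2 should remain long there. It therefore expected C7-N3 to be the further advanced of the two forming bonds.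

The RGD1 data set reports no path followed from this saddle point at a DFT level; it assigned the saddle point to this reaction with a trained classifier. The saddle point and the energies are the set's: electronic energies at B3LYP-D3/TZVP in the gas phase, each side as the set optimised it, each molecule on its own. Ours, at B3LYP-D3(BJ)/def2-SVP on the set's geometries, are the bond orders (Wiberg, IAO basis) and the IAO charges.

The optimised saddle point has lengths of 2.15 Å for C9-C2 and 1.57 Å for C7-N3 and 2.17 Å for C9-C7 and 1.51 Å for C2-N3 at the transition state. For the carbon-carbon contact, the forecast of 2.05 Å for C9-C2 came out 0.10 Å too short, which counts as a hit. As to the bond to nitrogen, the forecast of 1.50 Å for C7-N3 came out 0.07 Å too short, which counts as a hit.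

How do the bond orders divide among the four bonds? Among the forming pair, the bond order of C9-C2 at the transition state, 0.34, is smaller than that of C7-N3, 0.75. Among the breaking pair, the bond order of C2-N3 at the transition state, 0.80, is larger than that of C9-C7, 0.34. Expressed as shares of each bond's own change, C7-N3 stands at 61% of its change in bond order at the transition state, and C9-C2 stands at 35% of its change in bond order. The blind forecast that C7-N3 would be further along than C9-C2 at the transition state has the numbers leaning in its favour: they put C7-N3 ahead, though not by enough on every measure for a firm call. Two comparisons are settled by the calculation: at the transition state, C2-N3 is less advanced than C7-N3, and at the transition state, C9-C7 is further along than C2-N3. For the ring as a whole, the four forming and breaking bonds have made 49% of their change in bond order on average at the transition state, and the transition state is central.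

The energies come next. The calculation yields a barrier above the separate reactants that comes to 68.7 kcal/mol. On this quantity, the blind forecast of 88.0 kcal/mol for the barrier came out 19.3 kcal/mol too high. The two sides differ by a -14.0 kcal/mol reaction energy. At this level, the reaction is more downhill than the forecaster expected when it saw no relief in the energy balance. The back reaction faces a reverse barrier of 82.7 kcal/mol above the separate products.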